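Student's question: how high is the barrier of this step, and does it have only one value?

Start with the drawing: `CC(C)(C)[N+:1](=[CH2:2])[O-:3].COC[C:8]#[CH:6]>>COC[C:8]1=[CH:6][CH2:2][N:1](C(C)(C)C)[O:3]1`. On N1 sits a tert-butyl group, and N1 carries the formal positive charge. C2 is a bare methylene end, and O3 carries the formal negative charge. In the other partner, C6 is the terminal alkyne carbon with its hydrogen, while C8 bears a methoxymethyl group.

As drawn, from left to right, this step is a 1,3-dipolar cycloaddition of a nitrone to an alkyne.

The new bonds C2-C6 and O3-C8 close a five-membered ring, C6-C8 drops from a triple to a double bond, and C2-N1 drops to a single bond.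

Looking only at these structures, one would expect the methoxymethyl group to be mostly inert and the alkyne to act like an unactivated terminal one. The forecaster reasoned that the tert-butyl group would nudge the barrier upward. It reasoned that the reaction should be strongly exothermic because two pi bonds would be traded for two new sigma bonds.

Now let us attach numbers, and here the level is ωB97M-V/def2-TZVP//B3LYP-D3(BJ)/def2-SVP in the gas phase, energies are told in electronic energy and a barrier is measured from the separated molecules, save where something else is named. On that footing, the calculation finds a barrier that comes to 10.8 kcal/mol in electronic energy above the separated molecules at ωB97M-V/def2-TZVP//B3LYP-D3(BJ)/def2-SVP in the gas phase. The blind forecast of 16.0 kcal/mol for the barrier in electronic energy above the separated molecules at ωB97M-V/def2-TZVP//B3LYP-D3(BJ)/def2-SVP in the gas phase came out 5.2 kcal/mol too high.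

That is one count, and your second question begins here. The two partners also form a complex, which offers another starting point. From there the calculation has a barrier that comes to 16.3 kcal/mol in electronic energy above the complex of the two partners at ωB97M-V/def2-TZVP//B3LYP-D3(BJ)/def2-SVP in the gas phase. The level that made the geometries has its own figure for the gap between these zeros. Counted from the complex of the two partners the barrier in electronic energy at B3LYP-D3(BJ)/def2-SVP in the gas phase is 7.0 kcal/mol higher than counted from the separated molecules. The depth of the complex is no sharp number here: in a double-zeta basis close partners borrow each other's basis functions, and that lowers both the complex and the transition state by a few kcal/mol against the separated molecules.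

Next, keep the geometries and change only the method. Side by side, the barrier in electronic energy above the separated molecules in the gas phase, always with the saddle point and the minima on both sides as optimised at B3LYP-D3(BJ)/def2-SVP, comes to 5.8 kcal/mol at B3LYP-D3(BJ)/def2-SVP, 10.4 kcal/mol at M06-2X/6-311+G(d,p), 11.9 kcal/mol at M06-2X/def2-TZVP, 8.1 kcal/mol at PBE0-D3(BJ)/def2-TZVP and 10.8 kcal/mol at ωB97M-V/def2-TZVP. Taking the shifts one at a time, going from B3LYP-D3(BJ)/def2-SVP to PBE0-D3(BJ)/def2-TZVP//B3LYP-D3(BJ)/def2-SVP, in electronic energy in the gas phase, raises the barrier, counted from the separated molecules, by 2.3 kcal/mol. In the same way, going from B3LYP-D3(BJ)/def2-SVP to M06-2X/6-311+G(d,p)//B3LYP-D3(BJ)/def2-SVP, in electronic energy in the gas phase, raises the barrier, counted from the separated molecules, by 4.6 kcal/mol. The remaining comparison is this one: going from B3LYP-D3(BJ)/def2-SVP to M06-2X/def2-TZVP//B3LYP-D3(BJ)/def2-SVP, in electronic energy in the gas phase, raises the barrier, counted from the separated molecules, by 6.1 kcal/mol.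

The medium comes last, with two continuum models for each of two solvents. Beginning with the first solvent, the barrier, counted from the separated molecules, rises by 1.4 kcal/mol on the way from the gas phase into the SMD (solvation model based on density) continuum model of toluene, at B3LYP-D3(BJ)/def2-SVP, in electronic energy, while the barrier, counted from the separated molecules, rises by 1.9 kcal/mol on the way from the gas phase into a conductor-like polarizable continuum model of toluene, at B3LYP-D3(BJ)/def2-SVP, in electronic energy. Moving on to the second solvent, the barrier, counted from the separated molecules, rises by 2.5 kcal/mol on the way from the gas phase into the SMD (solvation model based on density) continuum model of acetonitrile, at B3LYP-D3(BJ)/def2-SVP, in electronic energy, while the barrier, counted from the separated molecules, rises by 3.4 kcal/mol on the way from the gas phase into a conductor-like polarizable continuum model of acetonitrile, at B3LYP-D3(BJ)/def2-SVP, in electronic energy.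

Finally, consider where the step leads. The step has a -44.1 kcal/mol reaction energy in electronic energy between the minima at the two ends of the path at B3LYP-D3(BJ)/def2-SVP in the gas phase. The same path shows a -45.9 kcal/mol reaction energy in electronic energy between the minima at the two ends of the path at ωB97M-V/def2-TZVP//B3LYP-D3(BJ)/def2-SVP in the gas phase. The separate molecules give a -51.4 kcal/mol reaction energy in electronic energy between the separate, relaxed molecules of the two sides at ωB97M-V/def2-TZVP//B3LYP-D3(BJ)/def2-SVP in the gas phase. The blind forecast of -45.0 kcal/mol for the reaction energy in electronic energy between the separate, relaxed molecules of the two sides at ωB97M-V/def2-TZVP//B3LYP-D3(BJ)/def2-SVP in the gas phase came out 6.4 kcal/mol too high.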